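To get from the left side of `C[C:3]([O:8][C@H:5](c1ccccn1)[CH:1]=[CH2:2])=[CH2:9]>>C[C:3](=[O:8])[CH2:9][CH2:2]/[CH:1]=[CH:5]/c1ccccn1` to the right side, does C9-C2 have to be made and O8-C5 broken, and what else changes?

As drawn, from left to right, this step is a Claisen-type [3,3]-sigmatropic rearrangement of an allyl vinyl or allyl aryl ether, sulfide or amine.

Yes, those are the two bonds to make and break: C9-C2 forms and O8-C5 breaks. Four others change their order. C3-O8 rises to a double bond, and C5-C1 rises to a double bond. C9-C3 drops to a single bond, and C1-C2 drops to a single bond.

Now look at the reactant. It is an open-chain ether with O8 joined to C3 and to C5. C3 is an alkene carbon: it carries a methyl group and is double-bonded to C9, a methylene end. C5 is a stereocentre. It carries one hydrogen, a pyridine ring attached through the carbon next to the ring nitrogen, and a vinyl group made of C1 and C2, with C2 as its methylene end. Read the reacting atoms as a chain: C9, C3, O8, C5, C1, C2. The two methylene ends stand at the ends of this chain, and O8-C5 is its middle bond. The methyl group and the pyridine ring lie outside the chain, and no bond to either is among the changes. No atom carries a formal charge on either side.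

The product is an open-chain methyl ketone. C3 now bears O8 as its carbonyl oxygen, the new C9-C2 bond links two methylene groups, and C5 is an alkene carbon bearing the pyridine ring, with the C5-C1 double bond drawn trans.

Counted from the reactant at its lowest located minimum: electronic energies, gas phase, geometries from B3LYP-D3(BJ)/def2-SVP throughout.

The barrier of this step: 24.5 kcal/mol at B3LYP-D3(BJ)/def2-SVP; 22.9 kcal/mol at B3LYP-D3(BJ)/def2-TZVP; the move, -1.6 kcal/mol.

The class's own record, 2,091 steps computed alike: a median move of -1.3 kcal/mol, eight of ten from -2.2 kcal/mol to -0.1 kcal/mol: this step lies inside that span.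

For a next step of this class computed alike: add the class's median to the barrier at B3LYP-D3(BJ)/def2-SVP and allow for 1.2 kcal/mol: so near the sum came to the barrier at B3LYP-D3(BJ)/def2-TZVP in eight of ten or more of these steps.

For this step too the sum came within the allowance: 23.2 kcal/mol, 0.3 kcal/mol from its barrier at B3LYP-D3(BJ)/def2-TZVP.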